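We start at the reactant end of the path, with every bond still as drawn on the left of the board: `N#CC[C:6]1=[CH:4]CCCC1.C[C:9](=[O:1])[O:5][OH:2]>>N#CC[C@@:6]12CCCC[C@@H:4]1[O:2]2.C[C:9]([OH:1])=[O:5]`. The step drawn here, read from left to right, is an epoxidation of an alkene by a peracid (the Prilezhaev reaction).

The alkene `N#CC[C:6]1=[CH:4]CCCC1` is a six-membered ring with one double bond in it. That double bond joins C6 and C4. C6 carries a methylene group with the cyano group on it, and C4 carries one hydrogen. The peracid `C[C:9](=[O:1])[O:5][OH:2]` is a chain: a methyl group on C9, O1 doubly bonded to C9, O5 singly bonded to C9, then O2 on O5, and H2 on O2. On the right we find `N#CC[C@@]12CCCC[C@@H]1O2`, with a three-membered ring holding one oxygen atom, and `CC(=O)O`.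

Reading across the arrow, O2 ends up bonded to both C6 and C4, and H2 ends up on O1. So C6-O2, C4-O2 and H2-O1 form, while O2-O5 and O2-H2 break. C6-C4 drops to a single bond, O5-C9 rises to a double bond, and C9-O1 drops to a single bond. O2 is the atom to watch: it gains C6 and C4 and gives up O5 and H2.

Two conventions before we walk the path. Energies are given in electronic energy at B3LYP-D3(BJ)/def2-SVP in the gas phase and a barrier is counted from the complex of the two partners, unless something else is named. Bond orders are Wiberg bond orders in the IAO basis.

We look at O2 with its four partners, C6, C4, O5 and H2, and at H2 with O1. 26% of the way along the stretch of the path in which the bonds change, the electronic energy at B3LYP-D3(BJ)/def2-SVP in the gas phase lies 15.6 kcal/mol above the complex of the two partners; C6-O2 measures 2.13 Å (bond order 0.20), C4-O2 measures 2.26 Å (0.19), H2-O1 measures 1.65 Å (0.13), O2-H2 measures 1.00 Å (0.73), O2-O5 measures 1.75 Å (0.63).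

Where does the transition state lie? The transition state comes at 38% of the stretch of the path in which the bonds change. How high does it stand? The climb comes out as a barrier of 16.7 kcal/mol above the complex of the two partners, in electronic energy at B3LYP-D3(BJ)/def2-SVP in the gas phase. Beside it stands a barrier of 26.6 kcal/mol above the complex of the two partners, in electronic energy at ωB97M-V/def2-TZVP//B3LYP-D3(BJ)/def2-SVP in the gas phase.

How far have the forming and breaking bonds come there? At the transition state the several forming and breaking bonds stand, on average, at 27% of their change in bond order; under 40% counts as early and over 60% as late, so it is early; the per cent of the stretch measures something else, the place on the way. And how do O2-O5 and H2-O1 compare at that point? At the transition state, O2-O5 is further along than H2-O1. What about the two new carbon-oxygen bonds against H2-O1? At the transition state, C6-O2 is further along than H2-O1, and at the transition state, C4-O2 is further along than H2-O1.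

The path runs in one stage. Within it, do the bonds change together or one after the other? Along the path C4-O2 lags behind O2-O5, and along the path C6-O2 changes before O2-H2. What of the two bonds at H2? Along the path H2-O1 and O2-H2 change together. Here H2-O1 is half changed at 80% of the stretch of the path in which the bonds change, and O2-H2 is half changed at 81% of that stretch.

We look once more at O2 with C6, C4, O5 and H2, and at H2 with O1. 100% of the way along the stretch of the path in which the bonds change, the electronic energy at B3LYP-D3(BJ)/def2-SVP in the gas phase lies 32.4 kcal/mol below the complex of the two partners; C6-O2 measures 1.50 Å (bond order 0.87), C4-O2 measures 1.65 Å (0.82), H2-O1 measures 1.00 Å (0.70), O2-H2 measures 1.60 Å (0.16), O2-O5 measures 2.36 Å (0.02).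

At 100% of that stretch the path is not yet at its end: the energy there lies 25.4 kcal/mol above the minimum at the product end of the path. The calculation gives a reaction energy of -57.8 kcal/mol between the minima at the two ends of the path, in electronic energy at B3LYP-D3(BJ)/def2-SVP in the gas phase.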